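`c1ccc([C:8]#[N+:7][S-:4])cc1.CC(=O)OC[C:3]#[C:2]C`

What is the barrier of this step, and how does its number depend on the starting point, the level of theory and the medium?

In the first partner, C8 carries a phenyl ring and is joined to N7 by a triple bond; N7 bears the positive charge and carries S4, which bears the negative charge. In the second partner, C3 and C2 are the two ends of a triple bond: C3 carries a methylene group that bears an acetate ester, and C2 carries a methyl group. The reaction as drawn is `c1ccc([C:8]#[N+:7][S-:4])cc1.CC(=O)OC[C:3]#[C:2]C>>CC(=O)OC[c:3]1[c:8](-c2ccccc2)[n:7][s:4][c:2]1C`. The step drawn here, read from left to right, is a 1,3-dipolar cycloaddition of a nitrile sulfide to an alkyne. C8-C3 forms and S4-C2 forms. The product holds a five-membered ring.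

From the structures one would expect a nitrile sulfide to be a high-energy dipole with a small frontier orbital gap, and such a dipole should react readily with an alkyne. The forecaster judged the alkyne unactivated, and it thought that neither substituent would polarise the triple bond much. It reasoned that the alkyne substituents and the phenyl ring would add some cost in the approach. The forecaster reasoned that the step would turn a triple bond and a high-energy dipole into two new sigma bonds and an aromatic ring. It expected the carbon-sulfur and nitrogen-sulfur bonds of the ring to be weak, and it judged the dipole correspondingly unstable. The step should therefore run downhill.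

Now for the numbers. Unless the sentence names something else, read every energy as electronic energy at ωB97M-V/def2-TZVP on geometries from B3LYP-D3(BJ)/def2-SVP in the gas phase and every barrier as measured from the separated molecules. In the calculation the step has an 11.2 kcal/mol barrier above the separated molecules, in electronic energy at ωB97M-V/def2-TZVP//B3LYP-D3(BJ)/def2-SVP in the gas phase. The blind forecast of 11.0 kcal/mol for the barrier in electronic energy above the separated molecules at ωB97M-V/def2-TZVP//B3LYP-D3(BJ)/def2-SVP in the gas phase turned out 0.2 kcal/mol too low, which counts as a hit.

The minimum of the complex offers a second starting point, and from it the saddle point has a 19.6 kcal/mol barrier above the complex of the two partners, in electronic energy at ωB97M-V/def2-TZVP//B3LYP-D3(BJ)/def2-SVP in the gas phase. The two zeros can also be compared at the level of the geometries. Counted from the complex of the two partners the barrier in electronic energy at B3LYP-D3(BJ)/def2-SVP in the gas phase is 11.0 kcal/mol higher than counted from the separated molecules. One caution: in a basis of this size each partner borrows the other's basis functions once the two are close, which lowers the complex and the transition state by a few kcal/mol against the separated molecules (basis-set superposition).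

The level of theory is the next choice. One set of structures, the saddle point and the minima on both sides as optimised at B3LYP-D3(BJ)/def2-SVP, gives a barrier in electronic energy above the separated molecules in the gas phase of 6.9 kcal/mol at B3LYP-D3(BJ)/def2-SVP, 11.8 kcal/mol at M06-2X/6-311+G(d,p), 13.7 kcal/mol at M06-2X/def2-TZVP, 7.0 kcal/mol at PBE0-D3(BJ)/def2-SVP and 11.2 kcal/mol at ωB97M-V/def2-TZVP. Set against the level of the geometries, in electronic energy in the gas phase, the change from B3LYP-D3(BJ)/def2-SVP to M06-2X/6-311+G(d,p)//B3LYP-D3(BJ)/def2-SVP raises the barrier, counted from the separated molecules, by 4.9 kcal/mol. Likewise, in electronic energy in the gas phase, the change from B3LYP-D3(BJ)/def2-SVP to M06-2X/def2-TZVP//B3LYP-D3(BJ)/def2-SVP raises the barrier, counted from the separated molecules, by 6.8 kcal/mol. For the remaining functional, in electronic energy in the gas phase, the change from B3LYP-D3(BJ)/def2-SVP to PBE0-D3(BJ)/def2-SVP//B3LYP-D3(BJ)/def2-SVP moves the barrier, counted from the separated molecules, by 0.1 kcal/mol: the two values count as about the same.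

The medium comes last. With acetonitrile, at B3LYP-D3(BJ)/def2-SVP, in electronic energy, a conductor-like polarizable continuum model of acetonitrile in place of the gas phase raises the barrier, counted from the separated molecules, by 2.9 kcal/mol, and at B3LYP-D3(BJ)/def2-SVP, in electronic energy, the SMD (solvation model based on density) continuum model of acetonitrile in place of the gas phase raises the barrier, counted from the separated molecules, by 4.0 kcal/mol. With toluene, at B3LYP-D3(BJ)/def2-SVP, in electronic energy, a conductor-like polarizable continuum model of toluene in place of the gas phase raises the barrier, counted from the separated molecules, by 1.5 kcal/mol, and at B3LYP-D3(BJ)/def2-SVP, in electronic energy, the SMD (solvation model based on density) continuum model of toluene in place of the gas phase raises the barrier, counted from the separated molecules, by 3.5 kcal/mol.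

The step leads on to the product. The path ends with a reaction energy that comes to -77.0 kcal/mol between the minima at the two ends of the path, in electronic energy at ωB97M-V/def2-TZVP//B3LYP-D3(BJ)/def2-SVP in the gas phase. The geometry level gives a reaction energy that comes to -67.2 kcal/mol between the minima at the two ends of the path, in electronic energy at B3LYP-D3(BJ)/def2-SVP in the gas phase. The whole step has a reaction energy that comes to -86.3 kcal/mol between the separate, relaxed molecules of the two sides, in electronic energy at ωB97M-V/def2-TZVP//B3LYP-D3(BJ)/def2-SVP in the gas phase. The blind forecast of -68.0 kcal/mol for the reaction energy in electronic energy between the separate, relaxed molecules of the two sides at ωB97M-V/def2-TZVP//B3LYP-D3(BJ)/def2-SVP in the gas phase turned out 18.3 kcal/mol too high.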